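I start with what is drawn. The dipole is `[CH2-:4][N+:9]#[C:2]C`. Its C2 carries a methyl group and is bonded to N9, which bears the positive formal charge. C4 is a methylene end with the negative formal charge. The partner is `[CH:8]#[C:7]C(C)=O`. An acetyl group sits on C7, and C8 carries only a hydrogen. C2-C7 forms and C4-C8 forms, so a ring closes, giving `CC(=O)C1=CCN=C1C`. That ring has five members.

Now the expectation from the structures alone. The forecaster reasoned that the acetyl group would make the alkyne electron-poor. It reasoned that such a dipole should be very reactive toward that partner, so the cost should come from bending the two linear pieces. For the reaction energy, the forecaster argued that two sigma bonds would replace two pi bonds and that the charge separation of the dipole would be quenched. It thought the release of energy should be large.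

I need a convention for the energies: the level is ωB97M-V/def2-TZVP//B3LYP-D3(BJ)/def2-SVP in the gas phase and the energies are given in electronic energy, unless something else is named; a barrier is counted from the separated molecules. At the saddle point I find a 0.4 kcal/mol barrier in electronic energy above the separated molecules at ωB97M-V/def2-TZVP//B3LYP-D3(BJ)/def2-SVP in the gas phase. On the height of that climb, the blind forecast of 7.0 kcal/mol for the barrier in electronic energy above the separated molecules at ωB97M-V/def2-TZVP//B3LYP-D3(BJ)/def2-SVP in the gas phase was 6.6 kcal/mol too high. The product side gives a -101.4 kcal/mol reaction energy in electronic energy between the separate, relaxed molecules of the two sides at ωB97M-V/def2-TZVP//B3LYP-D3(BJ)/def2-SVP in the gas phase. The blind forecast of -65.0 kcal/mol for the reaction energy in electronic energy between the separate, relaxed molecules of the two sides at ωB97M-V/def2-TZVP//B3LYP-D3(BJ)/def2-SVP in the gas phase was 36.4 kcal/mol too high.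

Next I change the kind of energy, one at a time. With vibrations at their ground level I get a 1.5 kcal/mol barrier in electronic energy with zero-point energy above the separated molecules at ωB97M-V/def2-TZVP//B3LYP-D3(BJ)/def2-SVP in the gas phase. The enthalpy of activation is the enthalpy of the saddle point minus that of the starting molecules, thermal terms included. Here it comes out as a 1.0 kcal/mol barrier in enthalpy above the separated molecules at ωB97M-V/def2-TZVP//B3LYP-D3(BJ)/def2-SVP in the gas phase. The harmonic free energy yields a 13.7 kcal/mol barrier in free energy (harmonic, 1 atm) above the separated molecules at ωB97M-V/def2-TZVP//B3LYP-D3(BJ)/def2-SVP in the gas phase. Treating the low modes separately leaves a 14.1 kcal/mol barrier in free energy (low modes after Grimme, 1 atm) above the separated molecules at ωB97M-V/def2-TZVP//B3LYP-D3(BJ)/def2-SVP in the gas phase. Switching the standard state, I arrive at a 12.2 kcal/mol barrier in free energy (low modes after Grimme, 1 M) above the separated molecules at ωB97M-V/def2-TZVP//B3LYP-D3(BJ)/def2-SVP in the gas phase.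

Same geometries, other levels: the barrier in electronic energy above the separated molecules in the gas phase, always with the saddle point and the minima on both sides as optimised at B3LYP-D3(BJ)/def2-SVP, comes to -3.0 kcal/mol at B3LYP-D3(BJ)/def2-SVP, -4.2 kcal/mol at PBE0-D3(BJ)/def2-SVP, -3.3 kcal/mol at PBE0-D3(BJ)/def2-TZVP, 0.3 kcal/mol at ωB97X-D/6-311+G(d,p) and 0.4 kcal/mol at ωB97M-V/def2-TZVP. One shift I note: set against B3LYP-D3(BJ)/def2-SVP, ωB97X-D/6-311+G(d,p)//B3LYP-D3(BJ)/def2-SVP raises the barrier, counted from the separated molecules, by 3.2 kcal/mol, both in electronic energy in the gas phase.

Solvent models come at the end. For acetonitrile, going from the gas phase to the SMD (solvation model based on density) continuum model of acetonitrile at B3LYP-D3(BJ)/def2-SVP, in electronic energy, moves the barrier, counted from the separated molecules, by 0.7 kcal/mol, which counts as about the same. For toluene, going from the gas phase to the SMD (solvation model based on density) continuum model of toluene at B3LYP-D3(BJ)/def2-SVP, in electronic energy, moves the barrier, counted from the separated molecules, by 0.8 kcal/mol, which counts as about the same.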